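`c1(NC(c2cc3c(cccc3)o2)=O)cnc(N(C[CH:6]=[CH2:7])C(=O)C)[c:4]c1`

What does it cost to join C4 to C6 in `c1(NC(c2cc3c(cccc3)o2)=O)cnc(N(C[CH:6]=[CH2:7])C(=O)C)[c:4]c1>>C(Nc1c[c:4]2c(nc1)N(C[C@@H:6]2[CH2:7])C(=O)C)(c1cc2ccccc2o1)=O`?

What happens here is a closure of a five-membered ring by an aryl radical onto an allyl group.

In the reactant, C4 is the radical carbon of a six-membered ring that also holds a ring nitrogen, and C4 carries no hydrogen. The ring carbon next to C4 bears an amide nitrogen, which carries an acetyl group and the allyl group. C6 is the inner alkene carbon of that allyl group, and C7 is its terminal methylene carbon. A methylene carbon links C6 to the amide nitrogen. The benzofuran carboxamide group on the six-membered ring stays unchanged as drawn.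

Which bonds have to change? C6-C4 forms, and no bond is drawn as breaking. C7-C6 falls to a single bond, and in the product the unpaired electron sits on C7.

How long is the forming bond at the transition state, and how much has the alkene bond stretched there? The optimised transition state has C6-C4 of length 2.32 Å at the transition state, and beside it stands C6-C4 at 1.51 Å at the path's product end. The alkene bond shows a C7-C6 distance of 1.32 Å at the start of the path, C7-C6 at 1.34 Å at the saddle point and C7-C6 at 1.48 Å in the path's last minimum.

How high is the barrier, and where does the step end? Energies are gas-phase electronic energy, counted from the reactant-side minimum. Both geometries and energies were produced by a neural network potential, OrbMol v2. The calculation gives this step a 2.0 kcal/mol barrier. It comes with a -36.1 kcal/mol reaction energy from start to end of the path. The barrier is that of a single starting conformer. The potential was built to copy ωB97M-V with def2-TZVPD.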